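The two molecules are `O=[C:7]=[CH:5]F` and `CCO[CH:2]=[CH2:9]`. In the first, C5 carries a fluorine and a hydrogen, and C7 is the middle carbon, doubly bonded to oxygen on its other side. In the second, C2 bears the ethoxy group and C9 is a plain methylene end.

What must happen to reach `CCO[C@@H:2]1[C:7](=O)[C@@H:5](F)[CH2:9]1`? The new bonds C5-C9 and C7-C2 form. C5-C7 drops to a single bond, and C2-C9 drops to a single bond. The product as drawn is a four-membered ring with a ketone in it.

How high should the climb be? The forecaster reasoned that the ethoxy group pushes electron density toward the methylene end. It reasoned that the fluorine makes its partner the more electrophilic. The forecaster judged the two partners well matched, so it expected a barrier below that of an unactivated alkene.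

How much energy should be released? The forecaster argued that two pi bonds are traded for two sigma bonds, and it expected the small ring to take back only a part of that gain.

An energy needs a convention: unless something else is named, an energy here is an electronic energy at ωB97M-V/def2-TZVP on geometries from B3LYP-D3(BJ)/def2-SVP in the gas phase, and a barrier is counted from the separated molecules. For the saddle point the calculation finds a barrier of 15.4 kcal/mol in electronic energy above the separated molecules at ωB97M-V/def2-TZVP//B3LYP-D3(BJ)/def2-SVP in the gas phase. On the height of the climb, the blind forecast of 14.0 kcal/mol for the barrier in electronic energy above the separated molecules at ωB97M-V/def2-TZVP//B3LYP-D3(BJ)/def2-SVP in the gas phase lies 1.4 kcal/mol under the calculated value and counts as a hit.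

Across the whole step there is a reaction energy in electronic energy between the separate, relaxed molecules of the two sides at ωB97M-V/def2-TZVP//B3LYP-D3(BJ)/def2-SVP in the gas phase that comes to -35.6 kcal/mol. The blind forecast of -40.0 kcal/mol for the reaction energy in electronic energy between the separate, relaxed molecules of the two sides at ωB97M-V/def2-TZVP//B3LYP-D3(BJ)/def2-SVP in the gas phase lies 4.4 kcal/mol under the calculated value.

What becomes of the same saddle point in other kinds of energy? With vibrations in their ground state, going from electronic energy to electronic energy with zero-point energy at B3LYP-D3(BJ)/def2-SVP in the gas phase raises the barrier, counted from the separated molecules, by 1.6 kcal/mol. The enthalpy of activation is the difference in heat content between the saddle point and the starting point, thermal terms included. For that kind, going from electronic energy to enthalpy at B3LYP-D3(BJ)/def2-SVP in the gas phase moves the barrier, counted from the separated molecules, by 0.8 kcal/mol, which counts as about the same.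

Next comes the free energy, where going from electronic energy to free energy (harmonic, 1 atm) at B3LYP-D3(BJ)/def2-SVP in the gas phase raises the barrier, counted from the separated molecules, by 13.6 kcal/mol. With the low modes treated differently and the standard state changed, the computed value is a barrier of 27.8 kcal/mol in free energy (low modes after Grimme, 1 M) above the separated molecules at ωB97M-V/def2-TZVP//B3LYP-D3(BJ)/def2-SVP in the gas phase.

From where is all this counted? The two partners can also meet in a complex, and from that zero the same saddle point shows a barrier of 17.8 kcal/mol in electronic energy above the complex of the two partners at ωB97M-V/def2-TZVP//B3LYP-D3(BJ)/def2-SVP in the gas phase. At the level of the geometries, counted from the complex of the two partners the barrier in electronic energy at B3LYP-D3(BJ)/def2-SVP in the gas phase is 4.1 kcal/mol higher than counted from the separated molecules. One caution: in a basis of this size each partner borrows the other's basis functions once the two are close, which lowers the complex and the transition state by a few kcal/mol against the separated molecules (basis-set superposition).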